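Begin with what is drawn: `CC(C)(O)CNC(=O)/[CH:3]=[CH:8]/CCC(=O)O.C1[CH:4]=[CH:7][CH:2]=[CH:9]1>>CC(C)(O)CNC(=O)[C@@H:3]1[C@@H:8](CCC(=O)O)[C@H:4]2C[C@@H:9]1[CH:2]=[CH:7]2`. On the left stand two molecules, the substrate and the cyclopentadiene. The substrate carries a double bond between C3 and C8. C3 bears the amide carbonyl, and C8 bears a chain that ends in a carboxylic acid. The cyclopentadiene is a five-membered ring in which C4 and C7 are doubly bonded, C2 and C9 are doubly bonded, and a methylene group joins C4 to C9. Read against the product on the right, C8-C4 and C3-C9 are new bonds. C3-C8 falls to a single bond, C4-C7 and C2-C9 drop to single bonds, and C7-C2 becomes double.

The drawing shows a Diels-Alder reaction.

Two questions have to be answered before anything can be claimed: how high is the barrier, and how long are the new bonds at the transition state? What can be said from the drawings? The forecaster was given the structures, the bonds that change, the method and what was asked, but no number. The forecaster reasoned that the ring held the diene in its reactive shape. The forecaster judged the alkene to be only moderately activated. The forecaster reasoned that the nitrogen lone pair donated into the amide carbonyl and made it a weaker acceptor than a ketone or an ester. The forecaster thought the alkyl chain on C8 would make the alkene richer in electrons. It expected a higher barrier for these reasons than for a simple acrylate. The forecaster reasoned that electronic energy excluded thermal and entropic penalties. It thought that dispersion between the two partners would help the transition state. It expected the side chains to have a small net effect.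

How would the new bonds compare? The forecaster reasoned that the carbonyl would withdraw electron density mainly from the far end of the alkene. It concluded that C8 should be the more electrophilic carbon. C8-C4 was expected to be the shorter bond at the saddle point. The forecaster thought the alkyl group on C8 and the weak amide acceptor would reduce that imbalance.

Now each claim needs its number. Both geometries and energies were taken from a neural network potential named OrbMol v2. The potential imitates ωB97M-V/def2-TZVPD. Geometries and energies both include a correction from a small network taught on similar steps at the potential's target DFT level. Numbers mean gas-phase electronic energy, measured from the separated molecules.

How high, then, is the barrier? The calculation yields a 13.6 kcal/mol barrier. The blind forecast of 15.0 kcal/mol for the barrier ended up 1.4 kcal/mol too high. The barrier is that of one initial conformer.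

And what separates the two sides in energy? The step comes out with a reaction energy of -29.5 kcal/mol, between the isolated, relaxed molecules of both sides.

Next come the bonds themselves. GFN2-xTB supplied both the charges and the Wiberg bond orders. What remains of the double bond of the substrate? The computed saddle point has a bond order of 1.46 for C3-C8. And in the ring of the cyclopentadiene? The bonds there stand at a bond order of 1.44 for C4-C7, a bond order of 1.39 for C7-C2 and a bond order of 1.50 for C2-C9. The new bonds carry a bond order of 0.38 for C8-C4 and a bond order of 0.27 for C3-C9.

The question of length remains. The optimised structure shows a C8-C4 distance of 2.11 Å at the saddle. The forecast of 2.17 Å for C8-C4 ended up 0.06 Å too long. What of the other new bond? The same structure has C3-C9 measuring 2.32 Å in the transition structure. The guess of 2.32 Å for C3-C9 proved right to the printed digit. The carbonyl group on the alkene lies under the diene (endo), and the other approach is not told here.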